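`C/[N:5]=[C:1](\c1ccc(C2CC2)cc1)[N:3]=[N+:6]=[N-:7]`

A methyl group sits on N5 and a para-cyclopropylphenyl group on C1 in `C/[N:5]=[C:1](\c1ccc(C2CC2)cc1)[N:3]=[N+:6]=[N-:7]>>C[n:5]1[c:1](-c2ccc(C3CC3)cc2)[n:3][n:6][n:7]1`. As drawn, from left to right, this step is an azide-tetrazole ring closure.

What does the reactant hold? The reactant `C/[N:5]=[C:1](/[N:3]=[N+:6]=[N-:7])c1ccc(C2CC2)cc1` is one molecule, with C1 at its centre. C1 has three links: the double bond to N5, the aryl group, and the azide chain through N3. That chain runs from N3 through N6 to N7, with a formal plus charge on N6 and a formal minus charge on N7. The cyclopropyl group stands on the phenyl carbon para to the one bonded to C1. N5 carries its methyl group and has C1 as its other neighbour.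

Which bond is new? The atoms N5, C1, N3, N6 and N7 make up an open chain, and its two ends are N5 and N7. N5-N7 forms and closes that chain on itself. One new bond forms in this step, and no bond breaks.

What becomes of the bonds already there? N5-C1, a double bond in the reactant, drops to a single bond. C1-N3, a single bond in the reactant, gains double-bond character, and N3-N6, a double bond in the reactant, drops to a single bond. The phenyl ring, the cyclopropyl group and the methyl group keep their drawn bonds.

What is new in the product? The product `C[n:5]1[n:7][n:6][n:3][c:1]1-c1ccc(C2CC2)cc1` holds a five-membered ring of one carbon and four nitrogens, and it is drawn with no formal charge. N5 now bears the methyl group inside that ring, C1 bears the aryl group, and N3, N6 and N7 bear no substituent.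

On geometries from B3LYP-D3(BJ)/def2-SVP throughout: electronic energies in the gas phase, with barriers from the reactant at its lowest located minimum. Between B3LYP/def2-SVP and B3LYP-D3(BJ)/def2-SVP this step's barrier moves by -0.6 kcal/mol: from 13.5 kcal/mol to 12.9 kcal/mol. Of its class 355 steps are computed alike: for them that move has a median of -0.6 kcal/mol, and eight of ten lie between -1.0 kcal/mol and -0.5 kcal/mol: this step lies inside that span. The barrier at B3LYP/def2-SVP with the class's median added came within 0.4 kcal/mol of the barrier at B3LYP-D3(BJ)/def2-SVP in eight of ten or more of these steps: allow for as much on a next step of the class. Held against this step: the sum, 12.9 kcal/mol, lies 0.0 kcal/mol from the barrier at B3LYP-D3(BJ)/def2-SVP, 12.9 kcal/mol: inside the allowance.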